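`O=[c:6]1[o:2][c:3](-c2ccco2)[n:9][s:7]1>>O=[C:6]=[O:2].c1coc([C:3]#[N+:9][S-:7])c1`

`O=[c:6]1[o:2][c:3](-c2ccc(Cl)cc2)[n:9][s:7]1>>O=[C:6]=[O:2].Clc1ccc([C:3]#[N+:9][S-:7])cc1`

Read from left to right, both reactions drawn here are of one class: each is a loss of carbon dioxide from a 1,3,4-oxathiazol-2-one to a nitrile sulfide.

The single change between the two structures is the group on C3: a furan ring in the 2-furyl member, a chlorine-bearing benzene ring in the 4-chlorophenyl member. In the 2-furyl member, the furan carbon next to the furan oxygen is joined to C3. In the 4-chlorophenyl member, the chlorine stands opposite the benzene carbon joined to C3. Each reactant is built on a five-membered ring. Going round it, the atoms are C6, O2, C3, N9 and S7, and S7 closes back onto C6. C6 carries the carbonyl oxygen, and C3 is drawn with a double bond to N9. Two bonds break in both reactions: C3-O2 and S7-C6. No new bond forms between atoms that were apart. C6-O2 rises to a double bond, and C3-N9 is drawn as a triple bond in the product. The changed group sits directly on a reacting atom. That atom, C3, is one end of the breaking C3-O2 bond. C6 leaves with O2 and the carbonyl oxygen as carbon dioxide. The other product is the nitrile sulfide, a chain of C3, N9 and S7 with the group still on C3, a positive charge drawn on N9 and a negative charge on S7.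

One set of geometries, from B3LYP-D3(BJ)/def2-SVP, serves both levels; every barrier below is an electronic energy in the gas phase; for either member a barrier is the height above the reactant at its lowest located minimum; gaps of 1.0 kcal/mol or less are left uncalled.

At M06-2X/def2-TZVP the barrier is 42.3 kcal/mol for the 2-furyl member and 40.9 kcal/mol for the 4-chlorophenyl member; between the two lies a gap of 1.4 kcal/mol, the 4-chlorophenyl member being the lower.

At ωB97M-V/def2-TZVP one finds a barrier of 43.3 kcal/mol for the 2-furyl member and of 42.0 kcal/mol for the 4-chlorophenyl member: the two lie 1.3 kcal/mol apart, and the 4-chlorophenyl member has the lower barrier.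

Set against M06-2X/def2-TZVP, ωB97M-V/def2-TZVP moves the 2-furyl member's barrier by +1.0 kcal/mol and the 4-chlorophenyl member's by +1.1 kcal/mol; the 4-chlorophenyl member's barrier less the 2-furyl member's makes a gap of -1.4 kcal/mol before the change and of -1.3 kcal/mol after, a move of 0.1 kcal/mol.

Taking the counted pairs of the class together, 189 pairs of 157 reactions, the median size of a barrier's move is 1.1 kcal/mol, that of a gap's move 0.1 kcal/mol; 0.3 kcal/mol or less is the move of eight gaps in ten; of the 97 pairs whose gap is called at M06-2X/def2-TZVP, the order at ωB97M-V/def2-TZVP is the same in 96, the reverse in none and too close to call in 1; the count takes in this pair too.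

With a further pair of the class in view, the gap at ωB97M-V/def2-TZVP is usually found within 0.3 kcal/mol of the gap at M06-2X/def2-TZVP; a single barrier is another matter: its median move, 1.1 kcal/mol, is at least twice the gap's, 0.1 kcal/mol; what is counted is what the change of level does to a pair's gap, not the error of either level.

The gap of this pair moves by 0.1 kcal/mol, which lies within the 0.3 kcal/mol that covers eight cases of ten; the 4-chlorophenyl member has the lower barrier at M06-2X/def2-TZVP and at ωB97M-V/def2-TZVP alike: the order holds.

How often such an estimate holds was counted on some computed cases of the class; for further cases it may hold less often.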